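`C[C:5](=O)[O:3]/[CH:6]=[CH:4]\[C:9](c1ccccn1)=[O:8]>>C[C:5](=O)[O:8]/[C:9](c1ccccn1)=[CH:4]\[CH:6]=[O:3]`

`C[C:5](=O)[O:3]/[CH:6]=[CH:4]\[C:9](c1ccccc1)=[O:8]>>C[C:5](=O)[O:8]/[C:9](c1ccccc1)=[CH:4]\[CH:6]=[O:3]`

As drawn, from left to right, either reaction is a 1,5-shift of an acyl group between the two oxygens of an enol ester of a 1,3-dicarbonyl compound.

Common to the 2-pyridyl member and the phenyl member is a chain of five atoms, O3, C6, C4, C9 and O8, with an acetyl group on O3 at one end. In each reactant O3 is the enol oxygen of the ester: it is bonded to C5, the carbonyl carbon of the acetyl group, and to C6, which is joined by a double bond to C4. C4 is bonded to C9, the carbon of a ketone whose oxygen is O8. In both reactions the new bond O8-C5 forms and O3-C5 breaks, so the acetyl group passes from one end of the chain to the other. C6-O3 rises to a double bond and C9-C4 rises to a double bond, while O8-C9 drops to a single bond and C4-C6 drops to a single bond. The one group that differs stands on C9, an atom in neither the bond that forms nor the bond that breaks, and bonded to O8, which receives the acetyl group. The 2-pyridyl member carries a six-membered ring with one nitrogen, attached through the ring carbon next to that nitrogen; the phenyl member carries a six-membered ring of carbon atoms. In each product the acetyl group is bonded to O8, C9 is joined by a double bond to C4, and C6 and O3 form an aldehyde.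

Either member's barrier starts from the reactant at its lowest located minimum; which barrier is the lower is said only for gaps over 1.0 kcal/mol; each structure is the one optimised at B3LYP-D3(BJ)/def2-SVP, whatever the level of its energy; electronic energy and the gas phase apply to every barrier here.

At B3LYP/def2-SVP, the 2-pyridyl member has a barrier of 16.4 kcal/mol and the phenyl member one of 15.1 kcal/mol; the phenyl member's is the lower by 1.3 kcal/mol.

For the 2-pyridyl member the barrier at B3LYP-D3(BJ)/def2-SVP is 14.4 kcal/mol, for the phenyl member it is 13.1 kcal/mol; the phenyl member's is the lower by 1.3 kcal/mol.

The change from B3LYP/def2-SVP to B3LYP-D3(BJ)/def2-SVP moves the 2-pyridyl member's barrier by -2.0 kcal/mol and the phenyl member's by -2.0 kcal/mol: taken as the phenyl member's barrier less the 2-pyridyl member's, the gap is -1.3 kcal/mol before the change and after, the same to the tenth.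

Among 311 counted pairs that 235 reactions of the class form, a single barrier moves by a median of 0.6 kcal/mol, the gap of a pair by a median of 0.2 kcal/mol, signs left aside; eight of ten gaps stay within 1.0 kcal/mol; counted over the 179 pairs whose gap is called at B3LYP/def2-SVP: the same order at B3LYP-D3(BJ)/def2-SVP in 159, the other order in none, too close to call in 20; this pair is among those counted.

With a further pair of the class in view, the gap at B3LYP-D3(BJ)/def2-SVP is estimated as the gap at B3LYP/def2-SVP, plus or minus 1.0 kcal/mol in eight cases of ten; against a gap's 0.2 kcal/mol, a barrier's own median move is 0.6 kcal/mol: twice as much or more; what is counted is what the change of level does to a pair's gap, not the error of either level.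

For this pair the gap's move is 0.0 kcal/mol: within the 1.0 kcal/mol that covers eight cases of ten; the order of the two holds, with the phenyl member the lower at B3LYP/def2-SVP as at B3LYP-D3(BJ)/def2-SVP.

How often such an estimate holds was counted on some computed cases of the class; for further cases it may hold less often.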